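The ring of atoms in which the bonds change, at the saddle point of `F/[CH:7]=[CH:9]/[CH:6]=[CH2:3].c1coc(C[CH:8]=[O:2])c1>>F[C@H:7]1[CH:9]=[CH:6][CH2:3][C@@H:8](Cc2ccco2)[O:2]1`, has six members: C3, C6, C9, C7, O2 and C8. The step drawn here, read from left to right, is a hetero-Diels-Alder reaction of a diene with a heterodienophile. What can be read off the structures alone? The diene carries fluorine on C7 and ends in a methylene at C3, and the aldehyde offers its carbonyl atoms C8 and O2. Two bonds form: C3-C8 and C7-O2. C6-C9 rises to a double bond. C3-C6 and C9-C7 each drop to a single bond, and C8-O2 drops to a single bond. C8 keeps its methylene and furan ring.

The drawing stops there. How high is the barrier to this change, what is the energy of the whole step, and how much of either survives a change of level on unchanged structures? Each of these needs a calculation. The saddle point, which is endo, and the minima on both sides were optimised at B3LYP-D3(BJ)/def2-SVP in gas phase; every other level here is a single point on those structures. One convention has to be fixed before any figure: unless something else is named, barriers are counted from the separated molecules and given in electronic energy, in the gas phase, at B3LYP-D3(BJ)/def2-SVP.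

What does the climb come to? The calculation gives a 14.9 kcal/mol barrier above the separated molecules, in electronic energy at B3LYP-D3(BJ)/def2-SVP in the gas phase. And where does the product side end up against the reactants? The same structures return a -35.6 kcal/mol reaction energy between the separate, relaxed molecules of the two sides, in electronic energy at B3LYP-D3(BJ)/def2-SVP in the gas phase.

Is a barrier at one level the whole answer? A sceptic changes one thing at a time, and the basis set comes up for inspection now. This single point brings an 18.4 kcal/mol barrier above the separated molecules, in electronic energy at B3LYP-D3(BJ)/def2-TZVP//B3LYP-D3(BJ)/def2-SVP in the gas phase. Across the step it brings a -29.1 kcal/mol reaction energy between the separate, relaxed molecules of the two sides, in electronic energy at B3LYP-D3(BJ)/def2-TZVP//B3LYP-D3(BJ)/def2-SVP in the gas phase. How large is the shift, and in which direction? From B3LYP-D3(BJ)/def2-SVP to B3LYP-D3(BJ)/def2-TZVP//B3LYP-D3(BJ)/def2-SVP the barrier, counted from the separated molecules, rises by 3.5 kcal/mol; both barriers are in electronic energy in the gas phase.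

Next comes a different functional, taken with two basis sets in turn. The first of these single points returns a 15.9 kcal/mol barrier above the separated molecules, in electronic energy at M06-2X/6-31G(d)//B3LYP-D3(BJ)/def2-SVP in the gas phase. For the two sides it returns a -43.0 kcal/mol reaction energy between the separate, relaxed molecules of the two sides, in electronic energy at M06-2X/6-31G(d)//B3LYP-D3(BJ)/def2-SVP in the gas phase. The second carries a 19.5 kcal/mol barrier above the separated molecules, in electronic energy at M06-2X/def2-TZVP//B3LYP-D3(BJ)/def2-SVP in the gas phase. Its two sides show a -37.1 kcal/mol reaction energy between the separate, relaxed molecules of the two sides, in electronic energy at M06-2X/def2-TZVP//B3LYP-D3(BJ)/def2-SVP in the gas phase. What separates this last barrier from the one at the geometry's own level? From B3LYP-D3(BJ)/def2-SVP to M06-2X/def2-TZVP//B3LYP-D3(BJ)/def2-SVP the barrier, counted from the separated molecules, rises by 4.6 kcal/mol; both barriers are in electronic energy in the gas phase.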